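The bonds that have to be made and broken are read from the labelled reaction `C[C:4](C#N)=[N+:7]=[N-:6].N#C[C:1]#[CH:2]>>C[C@:4]1(C#N)[N:7]=[N:6][CH:2]=[C:1]1C#N`. As drawn, from left to right, this step is a 1,3-dipolar cycloaddition of a diazo compound to an alkyne. Two bonds form, C4-C1 and N6-C2, and the drawing shows no bond that breaks outright. C4-N7 drops to a single bond, and C1-C2 drops from a triple to a double bond. The diazo compound holds its three reacting atoms in a row: C4 is doubly bonded to N7, and N7 is doubly bonded to the terminal atom N6. N7 bears a formal positive charge and N6 a formal negative charge. Beyond N7, C4 bears a methyl group and a cyano group and carries no hydrogen. The alkyne offers C1 and C2 as the two ends of its triple bond: C1 bears a cyano group, and C2 bears one hydrogen. Neither molecule contains a ring. The methyl group and both cyano groups appear unchanged on the two sides of the arrow. C4 and N6 are the two ends of the diazo unit, and each is joined to one alkyne carbon, C4 to C1 and N6 to C2. The new bonds close a five-membered ring of C4, C1, C2, N6 and N7, and the product carries no formal charge. C4 is now a saturated ring carbon with four different neighbours, namely the methyl group, the cyano group, N7 and C1, and the product is drawn with one configuration at that centre. C1 keeps its cyano group, C2 keeps its hydrogen, and the two carbons share the double bond of the ring. Barriers from the separated molecules, in electronic energy, in the gas phase, on geometries optimised at B3LYP-D3(BJ)/def2-SVP. At M06-2X/def2-TZVP this step's barrier is 16.3 kcal/mol, at ωB97M-V/def2-TZVP 14.6 kcal/mol: a move by -1.7 kcal/mol. Its class, 226 steps computed alike, has a median of -1.9 kcal/mol for that change, with eight of ten from -2.4 kcal/mol to -1.4 kcal/mol: this step lies inside that span. In eight of ten or more of these steps the class's median, added to the barrier at M06-2X/def2-TZVP, gave the barrier at ωB97M-V/def2-TZVP to within 0.5 kcal/mol: on a next step of the class computed alike allow for that much. For this step too the sum came within the allowance: 14.4 kcal/mol, 0.2 kcal/mol from its barrier at ωB97M-V/def2-TZVP.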